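`c1(-c2ccccc2)n2c(nc1)[n:5]ccn2.Fc1ccc([CH2:8][Br:3])cc1`

A: The bonds at issue are N5-C8 and C8-Br3, in `c1(-c2ccccc2)n2c(nc1)[n:5]ccn2.Fc1ccc([CH2:8][Br:3])cc1>>c12n(c(cn1)-c1ccccc1)ncc[n+:5]2[CH2:8]c1ccc(cc1)F.[Br-:3]`. N5-C8 forms and C8-Br3 breaks. N5 is a ring nitrogen of the substrate: it stands in the six-membered ring of the fused bicycle and is bonded to a fusion carbon, and the phenyl group is on the five-membered ring. C8 is the methylene carbon of the fluorobenzyl bromide. In the product N5 bears the formal positive charge and is bonded to C8, and bromide is the second product.

The drawing shows a halide displacement at carbon by a pyridine-type ring nitrogen.

B: How high is the barrier of this step? Which kind of energy is meant, and from where is it counted?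

A: For a first number: the measure is gas-phase electronic energy, from the separate molecules, where nothing else is named. Both energies and geometries are those of the neural network potential OrbMol v2. This step has a 32.5 kcal/mol barrier above the isolated molecules, in electronic energy. The barrier rests on a single initial conformer.

B: That is the bare electronic energy. What does free energy make of the same saddle point?

A: Free energy (1 atm, 298 K, Grimme's treatment of low modes) instead of electronic energy lifts the barrier measured from the isolated molecules by 14.1 kcal/mol. In free energy this step has a 46.6 kcal/mol barrier above the separate molecules, in free energy.

B: What does that treatment of low modes do?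

A: Each vibration's entropy lies between that of a harmonic oscillator and that of a free rotor, and the softer the vibration, the closer to the rotor, while zero-point energy and enthalpy stay harmonic.

B: Now the zero. Is there a second place to count from, where the two partners are paired?

A: There is. The electronic barrier is 10.6 kcal/mol higher from the complex of both partners than from the separated molecules. The step then has a 43.1 kcal/mol barrier above the complex of the two partners, in electronic energy. In free energy it has a 43.2 kcal/mol barrier above the complex of the two partners, in free energy. The potential aims to copy ωB97M-V/def2-TZVPD.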